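In `C/[N+:4]([CH2-:9])=[CH:2]\C#N.C/[CH:7]=[CH:1]/[N+](=O)[O-]>>C[N:4]1[CH2:9][C@H:1]([N+](=O)[O-])[C@@H:7](C)[C@H:2]1C#N`, two bonds have to be made, C2-C7 and C9-C1, while C7-C1 and N4-C2 each drop to a single bond. The step drawn here, read from left to right, is a 1,3-dipolar cycloaddition of an azomethine ylide to an alkene. The azomethine ylide is `[CH2-:9]/[N+:4](C)=[CH:2]/C#N`, and its three-atom backbone runs from C9 through N4 to C2. N4 carries a methyl group and the formal positive charge; it is joined by a single bond to C9 and by a double bond to C2. C9 is a methylene end with two hydrogens and the formal negative charge. C2 holds one hydrogen and the cyano group. The alkene is `C/[CH:7]=[CH:1]/[N+](=O)[O-]`, with a double bond between C7 and C1. C7 bears a methyl group and one hydrogen, and C1 bears the nitro group and one hydrogen. The methyl groups, the cyano group and the nitro group carry no atom labels, and none of their bonds is among those that change. The methylene end C9 bonds to the nitro-bearing carbon C1, and the cyano-bearing end C2 bonds to the methyl-bearing carbon C7. The transition state of this step has the exo shape. The product `C[C@H:7]1[C@@H:2](C#N)[N:4](C)[CH2:9][C@@H:1]1[N+](=O)[O-]` is a five-membered ring of N4, C9, C1, C7 and C2, in which the formal charges on N4 and C9 are gone. N4 now bears its methyl group as a ring nitrogen, C9 is a ring methylene, and C1, C7 and C2 bear the nitro, methyl and cyano groups, each with one hydrogen, and are drawn as defined stereocentres. Barriers from the complex of the two partners, in electronic energy, in the gas phase, on geometries optimised at B3LYP-D3(BJ)/def2-SVP. From the separated molecules this step's barrier at B3LYP/def2-SVP reads 1.8 kcal/mol; they first bind to a complex 3.1 kcal/mol below them, and from that complex the barriers here are counted. Keep basis-set superposition in mind: with a double-zeta basis, partners that sit close use each other's basis functions, so the complex and the saddle point both come out a few kcal/mol too low relative to the separated molecules. This step's barrier reads 4.9 kcal/mol at B3LYP/def2-SVP and 3.0 kcal/mol at B3LYP-D3(BJ)/def2-SVP, a move by -1.9 kcal/mol. Eight of ten of the 308 steps of its class computed alike show a move between -3.2 kcal/mol and -1.3 kcal/mol, with a median of -2.1 kcal/mol: this step lies inside that span. A next step of this class computed alike: its barrier at B3LYP/def2-SVP plus the class's median, give or take 1.1 kcal/mol, is what to expect at B3LYP-D3(BJ)/def2-SVP: it held in eight of ten or more of these steps. For this step too the sum came within the allowance: 2.8 kcal/mol, 0.2 kcal/mol from its barrier at B3LYP-D3(BJ)/def2-SVP; taken as it is, the barrier at B3LYP/def2-SVP misses that at B3LYP-D3(BJ)/def2-SVP by 1.9 kcal/mol; this step is one of the 308 steps counted.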